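The question is which ring closures are open when `Cl[C:8]#[N+:2][N-:6]c1ccccc1` meets `C[C:7]#[C:9]c1ccoc1`, how high the barrier of each one is, and what sets their transition states apart.

Both paths start from these same two molecules, and they differ in which end meets which. The three-atom chain runs from C8, which carries the chlorine, through N2 to N6, which carries the phenyl ring. The triple bond joins C7, which carries the methyl group, to C9, which carries the furan ring. Each end of the chain can bond to either end of the triple bond, and two bonds form on each path. Path 1 joins C8 to C7 and N6 to C9: `Cl[C:8]#[N+:2][N-:6]c1ccccc1.C[C:7]#[C:9]c1ccoc1>>C[c:7]1[c:8](Cl)[n:2][n:6](-c2ccccc2)[c:9]1-c1ccoc1`. Path 2 joins C8 to C9 and N6 to C7: `Cl[C:8]#[N+:2][N-:6]c1ccccc1.C[C:7]#[C:9]c1ccoc1>>C[c:7]1[n:6](-c2ccccc2)[n:2][c:8](Cl)[c:9]1-c1ccoc1`. Both give a new ring of five atoms with N2 and N6 adjacent. In `C[c:7]1[c:8](Cl)[n:2][n:6](-c2ccccc2)[c:9]1-c1ccoc1` the methyl group stands on the carbon beside the chlorine-bearing C8, and the furan ring stands on the carbon bonded to N6. In `Cc1c(-c2ccoc2)c(Cl)nn1-c1ccccc1` these two groups have changed places.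

Three things are open. How far have the new bonds come at each transition state? How high is each barrier? And what sets the two transition states apart?

To follow the bonds, note that the bond orders are of Wiberg's kind, in the IAO basis, at B3LYP-D3(BJ)/def2-SVP. Begin with the pair that joins C8 to the methyl-bearing carbon: C8-C7 has made 15% of its change in bond order at the transition state of path 1, and N6-C9 has made 8% of its change in bond order. For this pair, the two forming bonds have made 12% of their change in bond order on average. Now take the pair that joins C8 to the furan-bearing carbon: C8-C9 has made 16% of its change in bond order at the transition state of path 2, and N6-C7 has made 12% of its change in bond order. For this pair, the two forming bonds have made 14% of their change in bond order on average.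

Next come the heights. The level is ωB97M-V/def2-TZVP//B3LYP-D3(BJ)/def2-SVP in the gas phase, the energies are given in electronic energy and a barrier is counted from the separated molecules, unless something else is named. In the calculation, going from path 1 to path 2 raises the barrier in electronic energy above the separated molecules at ωB97M-V/def2-TZVP//B3LYP-D3(BJ)/def2-SVP in the gas phase by 1.8 kcal/mol, from 4.6 kcal/mol to 6.4 kcal/mol. Path 1 is favoured over path 2, of the paths computed.

Do the products set the two paths apart? The reaction energy in electronic energy between the separate, relaxed molecules of the two sides at ωB97M-V/def2-TZVP//B3LYP-D3(BJ)/def2-SVP in the gas phase on path 1, -114.3 kcal/mol, and that on path 2, -114.4 kcal/mol, are about the same.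

Where along the path do the two saddle points stand? The transition state is early in both paths, and the mean share of their change in bond order that the two forming bonds have made at the transition state of path 1, 12%, and that at the transition state of path 2, 14%, are about the same.

How evenly do the new bonds move on each path? The synchronicity at the transition state of path 2, 0.85, is larger than that at the transition state of path 1, 0.70. At the transition state of path 2, C8-C9 and N6-C7 are about equally far along.

A last look goes to the level of the geometries: the barrier in electronic energy above the separated molecules at B3LYP-D3(BJ)/def2-SVP in the gas phase on path 1, -0.5 kcal/mol, is lower than that on path 2, 2.6 kcal/mol.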